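What is the barrier of this step, and how many different numbers can that one word stand for?

The reaction as drawn is `CC(C)/[CH:7]=[N+:1]1\CCC(=O)[N-:3]1.C[CH:5]=[O:9]>>CC(C)[C@@H:7]1[N:1]2CCC(=O)[N:3]2[O:9][C@H:5]1C`. In the left-hand molecule, C7 carries an isopropyl group and one hydrogen and is double-bonded to N1, which bears a positive formal charge. N1 is bonded directly to N3, which bears a negative formal charge and stands next to a carbonyl group. That molecule contains a five-membered ring with two adjacent nitrogen atoms. In the second molecule, C5 carries a methyl group and one hydrogen and is double-bonded to O9. Two bonds form, C7-C5 and N3-O9. C7-N1 and C5-O9 each drop to a single bond. The product holds two five-membered rings that share both nitrogen atoms.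

As drawn, from left to right, this step is a 1,3-dipolar cycloaddition of an azomethine imine to a carbonyl group. This way round is one of two ways in which these two partners could add; calculation alone does not settle which way such partners take in an experiment.

Three things are open. How high does the exo transition state stand above the separated molecules? How far does that figure move from one kind of energy to the next? And where does the step end? Every figure below belongs to one and the same saddle point.

The convention comes first: what follows is electronic energy at ωB97M-V/def2-TZVP on geometries from B3LYP-D3(BJ)/def2-SVP in the gas phase, with each barrier counted from the separated molecules, wherever nothing else is named. On that footing the exo transition state has a barrier of 20.4 kcal/mol above the separated molecules, in electronic energy at ωB97M-V/def2-TZVP//B3LYP-D3(BJ)/def2-SVP in the gas phase.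

Zero-point energy is the vibrational energy that a molecule keeps even at absolute zero. With that term included, the step has a barrier of 22.8 kcal/mol above the separated molecules, in electronic energy with zero-point energy at ωB97M-V/def2-TZVP//B3LYP-D3(BJ)/def2-SVP in the gas phase. Enthalpy is the next kind of energy, and for it the step has a barrier of 21.6 kcal/mol above the separated molecules, in enthalpy at ωB97M-V/def2-TZVP//B3LYP-D3(BJ)/def2-SVP in the gas phase. Free energy follows, and the calculation places the saddle point at a barrier of 36.9 kcal/mol above the separated molecules, in free energy (harmonic, 1 atm) at ωB97M-V/def2-TZVP//B3LYP-D3(BJ)/def2-SVP in the gas phase. Seen as a shift, going from electronic energy to free energy (harmonic, 1 atm) at B3LYP-D3(BJ)/def2-SVP in the gas phase raises the barrier, counted from the separated molecules, by 16.5 kcal/mol.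

The treatment of the low modes is the next choice, and it brings a barrier of 36.6 kcal/mol above the separated molecules, in free energy (low modes after Grimme, 1 atm) at ωB97M-V/def2-TZVP//B3LYP-D3(BJ)/def2-SVP in the gas phase. The standard state is the last choice. With the harmonic treatment, the other standard state brings a barrier of 35.0 kcal/mol above the separated molecules, in free energy (harmonic, 1 M) at ωB97M-V/def2-TZVP//B3LYP-D3(BJ)/def2-SVP in the gas phase. With the low modes after Grimme, the same standard state brings a barrier of 34.7 kcal/mol above the separated molecules, in free energy (low modes after Grimme, 1 M) at ωB97M-V/def2-TZVP//B3LYP-D3(BJ)/def2-SVP in the gas phase.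

Where does the step lead? The step has a reaction energy of 18.1 kcal/mol between the minima at the two ends of the path, in electronic energy at ωB97M-V/def2-TZVP//B3LYP-D3(BJ)/def2-SVP in the gas phase. The path also has a reaction energy of 25.2 kcal/mol between the minima at the two ends of the path, in electronic energy at B3LYP-D3(BJ)/def2-SVP in the gas phase.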